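`C/[N:3]=[C:1](\c1cccnc1)[N:6]=[N+:2]=[N-:8]>>C[n:3]1[c:1](-c2cccnc2)[n:6][n:2][n:8]1`

`C/[N:3]=[C:1](\C(F)(F)F)[N:6]=[N+:2]=[N-:8]>>C[n:3]1[c:1](C(F)(F)F)[n:6][n:2][n:8]1`

Taken from left to right as drawn, the one reaction is an azide-tetrazole ring closure and so is the other.

The single change between the two structures is the group on C1: a pyridine ring in the 3-pyridyl member, and a trifluoromethyl group in the trifluoromethyl member. On the left-hand side of each reaction stands an open chain: a methyl group on N3, N3 double-bonded to C1, and C1 single-bonded to N6, the inner end of the azide unit N6, N2, N8, with a formal positive charge on N2 and a formal negative charge on N8. On the right-hand side stands a tetrazole ring of five atoms, N3, C1, N6, N2 and N8, and the formal charges are gone. In both reactions one bond is new: N3-N8 forms and closes the ring. No bond between labelled atoms breaks. N3-C1 and N6-N2 drop to single bonds, and C1-N6 rises to a double bond. The varied group stands on C1 on both sides. C1 is itself an atom whose bonds change, and it is bonded to N3, one end of the new bond.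

For both members the reaction energy is taken between the reactant and the product, each at its lowest located minimum, right-hand side less left-hand side; in the solvent model no structure is relaxed again: reactants and products stand as optimised in the gas phase; reaction energies are ranked with their signs, the more negative being the lower, and not ranked at 1.0 kcal/mol or less apart; the reaction energies compared are electronic ones, from the single level B3LYP-D3(BJ)/def2-SVP.

In the gas phase, -18.0 kcal/mol is computed as the reaction energy of the 3-pyridyl member, -15.4 kcal/mol as that of the trifluoromethyl member; the 3-pyridyl member's reaction energy is the lower of the two, by 2.6 kcal/mol.

In a conductor-like polarizable continuum model of acetonitrile the reaction energy of the 3-pyridyl member is -23.8 kcal/mol and that of the trifluoromethyl member -20.7 kcal/mol: a difference of 3.1 kcal/mol, and the 3-pyridyl member lies lower.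

Subtracting the 3-pyridyl member's reaction energy from the trifluoromethyl member's gives the energy of a formal exchange: the trifluoromethyl member's reaction forwards, the 3-pyridyl member's backwards.

From the gas phase to the conductor-like model of acetonitrile, -5.8 kcal/mol is the shift of the 3-pyridyl member's reaction energy and -5.3 kcal/mol that of the trifluoromethyl member's: the difference goes from +2.6 kcal/mol to +3.1 kcal/mol, a change of 0.5 kcal/mol.

Within the class (217 counted pairs from 176 reactions), by size, reaction energies shift by 5.8 kcal/mol in the median and differences change by 0.4 kcal/mol; eight in ten differences change by no more than 0.7 kcal/mol; a lower member can be named in the gas phase in 57 pairs: in the conductor-like model of acetonitrile the same member is lower in 43, the other in none, and the call is too close in 14; this pair was itself counted.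

On a further pair from this class, take the difference in the conductor-like model of acetonitrile to be its value in the gas phase: within 0.7 kcal/mol of that value eight times out of ten; the ranking is kept in 43 of 57 ranked pairs; the 0.4 kcal/mol of a difference compares with 5.8 kcal/mol for a reaction energy on its own: at least double; the counts compare one setting with the other and give no verdict on the continuum model.

Carried over unchanged, this pair's difference would be off by 0.5 kcal/mol, within the 0.7 kcal/mol allowed; the ranking is the same both times: the 3-pyridyl member lies lower in the gas phase and in the conductor-like model of acetonitrile.

How often such an estimate holds was counted on some computed cases of the class; for further cases it may hold less often.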